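`C[C:9](C)(Br)[C:4](=O)[N:2]=[N+:1]=[N-:5]`

Two methyl groups and a bromine atom sit on C9, which is bonded to the carbonyl carbon C4, in the reaction `C[C:9](C)(Br)[C:4](=O)[N:2]=[N+:1]=[N-:5]>>C[C:9](C)(Br)[N:2]=[C:4]=O.[N:1]#[N:5]`. As drawn, from left to right, this step is a Curtius rearrangement. The reactant `C[C:9](C)(Br)[C:4](=O)[N:2]=[N+:1]=[N-:5]` is an acyl azide: C4 carries the carbonyl oxygen and N2, the end of a chain of three nitrogen atoms N2, N1 and N5, in which N1 bears the formal positive charge and N5 the formal negative charge. The product side holds two neutral molecules, the isocyanate `C[C:9](C)(Br)[N:2]=[C:4]=O` and dinitrogen `[N:1]#[N:5]`. The new bond is C9-N2, and C9-C4 is gone, which places N2 between C9 and C4 in the isocyanate. C4-N2, drawn single in the azide, rises to a double bond. N2-N1 breaks, and N1-N5 rises from a double bond to a triple bond in dinitrogen. The energies are electronic, in the gas phase; the geometries come from B3LYP-D3(BJ)/def2-SVP and stay the same at both levels; a reaction energy is the difference between the separate, relaxed molecules of the two sides. For this step the calculation gives a reaction energy of -46.3 kcal/mol at B3LYP-D3(BJ)/def2-SVP and of -55.5 kcal/mol at ωB97M-V/def2-TZVP; that is a shift of -9.2 kcal/mol. In this class, with 224 steps counted, shifts run from -9.6 kcal/mol to -8.6 kcal/mol in eight cases of ten, with a median of -9.1 kcal/mol; among those counted, this step lies inside that span. As to a further step of the class, the reaction energy at ωB97M-V/def2-TZVP is estimated as the one at B3LYP-D3(BJ)/def2-SVP less 9.1 kcal/mol, give or take 0.5 kcal/mol, as far as that span reaches from the median; that margin is on the change of level alone. Worked on this step, -46.3 kcal/mol less 9.1 kcal/mol makes -55.4 kcal/mol; the calculation at ωB97M-V/def2-TZVP has -55.5 kcal/mol; 0.1 kcal/mol apart, inside the margin.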